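`COc1ccc(-c2cc[c:1]([N:7]=[N+:4]=[N-:8])[n:5]c2)cc1`

Let us look at what is on the board before anything else. On the left, C1 carries the azide group through N7, and right next to C1 in the same six-membered ring stands the ring nitrogen N5. The ring carbon two bonds away from N5 carries a methoxyphenyl group. The azide chain runs from N7 through N4 to N8, and N8 is its free end.

Written out, the step is `COc1ccc(-c2cc[c:1]([N:7]=[N+:4]=[N-:8])[n:5]c2)cc1>>COc1ccc(-c2cc[c:1]3[n:7][n:4][n:8][n:5]3c2)cc1`. Reading across the arrow, N5-N8 forms, and that is the one new bond. On the right, the product holds a five-membered ring of one carbon and four nitrogens, fused to the six-membered ring. As drawn, from left to right, this step is an azide-tetrazole ring closure.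

Two questions stay open for us. How high is the saddle point between these two structures? And how far does that number differ from one level to another while the structures stay as they are?

The geometries come from B3LYP-D3(BJ)/def2-SVP: the saddle point and the minima on both sides are optimised there. Every other level we use is a single point on those same geometries. Before any energy goes on the board, we fix our terms: unless something else is named, an energy here is an electronic energy at B3LYP-D3(BJ)/def2-SVP in the gas phase, and a barrier is counted from the reactant at its lowest located minimum.

Let us take the shifts before the barriers themselves. We begin with the two levels that keep the functional of the geometries and swap the basis set. In electronic energy in the gas phase, the change from B3LYP-D3(BJ)/def2-SVP to B3LYP-D3(BJ)/6-31G(d)//B3LYP-D3(BJ)/def2-SVP lowers the barrier, counted from the reactant at its lowest located minimum, by 2.8 kcal/mol. The second basis set comes next. In electronic energy in the gas phase, the change from B3LYP-D3(BJ)/def2-SVP to B3LYP-D3(BJ)/def2-TZVP//B3LYP-D3(BJ)/def2-SVP moves the barrier, counted from the reactant at its lowest located minimum, by 0.1 kcal/mol, which counts as about the same.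

Now we change the functional as well. In electronic energy in the gas phase, the change from B3LYP-D3(BJ)/def2-SVP to PBE0-D3(BJ)/def2-TZVP//B3LYP-D3(BJ)/def2-SVP moves the barrier, counted from the reactant at its lowest located minimum, by 0.6 kcal/mol, which counts as about the same. A third functional comes next, and we try it with two basis sets. In electronic energy in the gas phase, the change from B3LYP-D3(BJ)/def2-SVP to ωB97X-D/6-311+G(d,p)//B3LYP-D3(BJ)/def2-SVP moves the barrier, counted from the reactant at its lowest located minimum, by 0.4 kcal/mol, which counts as about the same. The second of these two basis sets closes the row. In electronic energy in the gas phase, the change from B3LYP-D3(BJ)/def2-SVP to ωB97X-D/def2-SVP//B3LYP-D3(BJ)/def2-SVP raises the barrier, counted from the reactant at its lowest located minimum, by 1.4 kcal/mol.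

With the shifts on the board, we can write up the barriers themselves, in the same order, beginning from the level of the geometries. On the geometries optimised at B3LYP-D3(BJ)/def2-SVP, the saddle point's and those of the minima on both sides, the barrier in electronic energy above the reactant at its lowest located minimum in the gas phase comes to 20.5 kcal/mol at B3LYP-D3(BJ)/def2-SVP, 17.7 kcal/mol at B3LYP-D3(BJ)/6-31G(d), 20.4 kcal/mol at B3LYP-D3(BJ)/def2-TZVP, 19.9 kcal/mol at PBE0-D3(BJ)/def2-TZVP, 20.9 kcal/mol at ωB97X-D/6-311+G(d,p) and 21.9 kcal/mol at ωB97X-D/def2-SVP.

Now the two ends of the step: how do the two sides of the drawn reaction stand against each other at each of these levels? For the two sides, we write down a reaction energy in electronic energy between the separate, relaxed molecules of the two sides at B3LYP-D3(BJ)/def2-SVP in the gas phase that comes to 1.2 kcal/mol. Next to it go a reaction energy in electronic energy between the separate, relaxed molecules of the two sides at B3LYP-D3(BJ)/6-31G(d)//B3LYP-D3(BJ)/def2-SVP in the gas phase that comes to -2.2 kcal/mol and a reaction energy in electronic energy between the separate, relaxed molecules of the two sides at B3LYP-D3(BJ)/def2-TZVP//B3LYP-D3(BJ)/def2-SVP in the gas phase that comes to 1.1 kcal/mol. Then comes a reaction energy in electronic energy between the separate, relaxed molecules of the two sides at PBE0-D3(BJ)/def2-TZVP//B3LYP-D3(BJ)/def2-SVP in the gas phase that comes to -4.5 kcal/mol. The row closes with a reaction energy in electronic energy between the separate, relaxed molecules of the two sides at ωB97X-D/6-311+G(d,p)//B3LYP-D3(BJ)/def2-SVP in the gas phase that comes to -3.6 kcal/mol and a reaction energy in electronic energy between the separate, relaxed molecules of the two sides at ωB97X-D/def2-SVP//B3LYP-D3(BJ)/def2-SVP in the gas phase that comes to -3.0 kcal/mol.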